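`C/[N:5]=[N+:7](\C)[N-:8]C(=O)C(F)(F)F.FC[C:4]#[CH:3]>>C[N:5]1[N:7](C)[N:8](C(=O)C(F)(F)F)[CH:3]=[C:4]1CF`

`CC(=O)[N-:8]/[N+:7](C)=[N:5]/C.FC[C:4]#[CH:3]>>CC(=O)[N:8]1[N:7](C)[N:5](C)[C:4](CF)=[CH:3]1`

The two reactions shown share their class: either one, taken from left to right as drawn, is a 1,3-dipolar cycloaddition of an azimine to an alkyne.

Both reactions use the same alkyne and the same chain of three nitrogens. On the left-hand side of the trifluoroacetyl member and of the acetyl member stands an alkyne with a terminal C3, bearing its hydrogen, and an internal C4, bearing a fluoromethyl group. Beside it stands the azimine: N5 bears a methyl group and is double-bonded to N7, N7 bears a second methyl group and the positive charge, and N8, joined to N7, bears the negative charge and an acyl group. The right-hand side of each reaction is one neutral five-membered ring made of N5, N7, N8, C3 and C4. Two bonds form, N5-C4 and N8-C3. No link between two atoms is gone altogether, but N5-N7, double on the left, is single in the ring, and C4-C3, triple on the left, is double in the ring. The two formal charges are gone. The one changed group stands on N8, an atom that takes a new bond, and it stands there on both sides: trifluoroacetyl in the trifluoroacetyl member, acetyl in the acetyl member. Each group is joined to N8 through its carbonyl carbon. The change itself lies at the group's end carbon, two bonds from N8, which bears three fluorines in the trifluoroacetyl member and three hydrogens in the acetyl member.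

The reaction energies compared are electronic ones, for the gas phase; for both members the reaction energy is taken between the separate, relaxed molecules of the two sides, right-hand side less left-hand side; reaction energies are ranked with their signs, the more negative being the lower, and not ranked at 1.0 kcal/mol or less apart; reactants and products keep the structures optimised at B3LYP-D3(BJ)/def2-SVP, at whichever level their energy is computed.

At M06-2X/def2-TZVP the reaction energy of the trifluoroacetyl member is -60.5 kcal/mol and that of the acetyl member -64.6 kcal/mol; the acetyl member's reaction energy is the lower of the two, by 4.1 kcal/mol.

The reaction energies at ωB97M-V/def2-TZVP are -62.8 kcal/mol (the trifluoroacetyl member) and -67.2 kcal/mol (the acetyl member); the two differ by 4.4 kcal/mol, with the acetyl member the lower.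

Run the acetyl member's reaction forwards and the trifluoroacetyl member's backwards, on paper: the energy of that exchange is the acetyl member's reaction energy less the trifluoroacetyl member's.

Putting ωB97M-V/def2-TZVP in place of M06-2X/def2-TZVP shifts the trifluoroacetyl member's reaction energy by -2.3 kcal/mol and the acetyl member's by -2.6 kcal/mol; that takes the difference from -4.1 kcal/mol to -4.4 kcal/mol: a change of 0.3 kcal/mol.

Within the class (590 counted pairs from 390 reactions), 0.3 kcal/mol is the median size of a difference's change, 2.8 kcal/mol that of a reaction energy's shift; in eight pairs out of ten the change is 0.7 kcal/mol or less; of 488 pairs with a lower member at M06-2X/def2-TZVP, that member is still the lower at ωB97M-V/def2-TZVP in 459, the other one in none, and the call is too close in 29; this pair was itself counted for the class.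

For one more pair from the class, the difference at ωB97M-V/def2-TZVP can be put equal to the one at M06-2X/def2-TZVP, a rule that is off by 0.7 kcal/mol or less eight times out of ten; in 459 of the 488 ranked pairs the lower member stays the same; single reaction energies are shifted at least twice as much, 2.8 kcal/mol against 0.3 kcal/mol in the median; the accuracy of either level is not what these counts test.

Carried over unchanged, this pair's difference would be off by 0.3 kcal/mol, within the 0.7 kcal/mol allowed; the acetyl member stays the lower member, at M06-2X/def2-TZVP and at ωB97M-V/def2-TZVP.

How often such an estimate holds was counted on some computed cases of the class; for further cases it may hold less often.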